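What barrier does the step drawn below have in two kinds of calculation, and where does that step stand among its class?

As drawn in `C[C:6](=[O:5])[N:8](c1cccc(F)c1)[SiH3:7]>>C/[C:6]([O:5][SiH3:7])=[N:8]\c1cccc(F)c1`, N8 of the reactant carries three groups: a silyl group through Si7, a phenyl ring with a fluorine meta to N8, and an acetyl group through its carbonyl carbon C6. Si7 bears three hydrogens, and C6 bears a methyl group beside its double bond to O5. The reactant is an amide with no hydrogen on nitrogen. The step drawn here, read from left to right, is a 1,3-shift of a silyl group from nitrogen to oxygen. The Si7-N8 bond breaks and the new Si7-O5 bond forms. N8-C6 rises to a double bond, and C6-O5 drops to a single bond. In the product `C/[C:6](=[N:8]\c1cccc(F)c1)[O:5][SiH3:7]`, O5 bears the silyl group and C6, while N8 bears the aryl ring alone beside its new double bond to C6.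

The geometries come from B3LYP-D3(BJ)/def2-SVP; the barriers, electronic energies in the gas phase, count from the reactant at its lowest located minimum. -0.6 kcal/mol: by so much this step's barrier moves from B3LYP-D3(BJ)/def2-SVP, 12.2 kcal/mol, to B3LYP-D3(BJ)/def2-TZVP, 11.6 kcal/mol. Eight of ten of the 185 steps of its class computed alike show a move between -0.9 kcal/mol and -0.2 kcal/mol, with a median of -0.5 kcal/mol: this step lies inside that span. What carries over to a next step computed alike is the barrier at B3LYP-D3(BJ)/def2-SVP plus the class's median, with an allowance of 0.4 kcal/mol, as an estimate of the barrier at B3LYP-D3(BJ)/def2-TZVP: the sum lay that near in eight of ten or more of the steps counted. If nothing is added, this step's barrier at B3LYP-D3(BJ)/def2-SVP is 0.6 kcal/mol off the one at B3LYP-D3(BJ)/def2-TZVP; the sum with the median, 11.7 kcal/mol, is 0.1 kcal/mol off, within the allowance. This step is one of the 185 steps counted.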